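One group separates the two reactions. The benzyl member starts from `[Cl:8][C:3]1(CCc2ccccc2)[N:5]=[N:7]1` and the trifluoromethoxy member from `FC(F)(F)OC[C:3]1([Cl:8])[N:5]=[N:7]1`. In both, C3 stands in a ring of three atoms with N5 and N7, carries Cl8, and is bonded to a methylene group; the benzyl group or the trifluoromethoxy group sits on that methylene. For the benzyl member the step is drawn as `c1ccc(CC[C@@:3]2([Cl:8])[N:5]=[N:7]2)cc1>>c1ccc(CC[C:3][Cl:8])cc1.[N:5]#[N:7]`, and the trifluoromethoxy member is drawn in the same way. C3-N5 and C3-N7 break, and the two nitrogen atoms leave as a molecule of their own. Each of these two bonds is a single bond from C3 to a ring nitrogen. The changed group stands on the neighbour of C3, the atom at which both breaking bonds end, and touches none of the reacting atoms directly.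

Does a change at that distance reach the barrier? If it does, does it act on both ring bonds in the same way, or on one of them? And where does the step end for each member?

For the energies, the level is ωB97M-V/def2-TZVP//B3LYP-D3(BJ)/def2-SVP in the gas phase and the energies are given in electronic energy, unless something else is named; a barrier is counted from the reactant at its lowest located minimum. Now the barrier itself. From the trifluoromethoxy member to the benzyl member the barrier in electronic energy above the reactant at its lowest located minimum at ωB97M-V/def2-TZVP//B3LYP-D3(BJ)/def2-SVP in the gas phase goes up by 4.5 kcal/mol, from 31.4 kcal/mol to 35.9 kcal/mol.

How do the two transition states compare? For what comes next, bond orders are Wiberg bond orders in the IAO basis, at B3LYP-D3(BJ)/def2-SVP. The transition state is central in both members. Take C3-N5 in both members: C3-N5 at the transition state of the benzyl member, 1.77 Å, is shorter than that bond at the transition state of the trifluoromethoxy member, 2.06 Å. The bond order tells of the same bond that the share of its change in bond order that C3-N5 has made at the transition state of the trifluoromethoxy member, 50%, is larger than that at the transition state of the benzyl member, 34%. Then comes C3-N7: C3-N7 at the transition state of the benzyl member, 2.06 Å, is longer than that bond at the transition state of the trifluoromethoxy member, 1.76 Å. For its bond order, the share of its change in bond order that C3-N7 has made at the transition state of the benzyl member, 47%, is larger than that at the transition state of the trifluoromethoxy member, 35%. How do the two ring bonds stand within one structure? C3-N5 at the transition state of the trifluoromethoxy member, 2.06 Å, is longer than C3-N7, 1.76 Å. In turn, C3-N5 at the transition state of the benzyl member, 1.77 Å, is shorter than C3-N7, 2.06 Å.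

Then the end of the step. Beside `N#N`, the benzyl member gives `[Cl:8][C:3]CCc1ccccc1` and the trifluoromethoxy member gives `FC(F)(F)OC[C:3][Cl:8]`, each with C3 bonded only to Cl8 and the methylene. The reaction energy in electronic energy between the separate, relaxed molecules of the two sides at ωB97M-V/def2-TZVP//B3LYP-D3(BJ)/def2-SVP in the gas phase for the benzyl member, 7.8 kcal/mol, is higher than that for the trifluoromethoxy member, 5.5 kcal/mol.

The method that supplied the geometries also yields a pair of barriers: the barrier in electronic energy above the reactant at its lowest located minimum at B3LYP-D3(BJ)/def2-SVP in the gas phase for the trifluoromethoxy member, 31.8 kcal/mol, is lower than that for the benzyl member, 35.6 kcal/mol.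

Does the barrier go along with the C3-N7 distance at the transition state?

In this pair the lower barrier in electronic energy above the reactant at its lowest located minimum at ωB97M-V/def2-TZVP//B3LYP-D3(BJ)/def2-SVP in the gas phase goes with the shorter C3-N7 distance at the transition state.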